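The step to read is `CO[C:4](=O)[C@@:3]1(C)[CH:6]=[CH:2][C:5](C2CC2)=[CH:1]1>>CO[C:4](=O)[C@@H:6]1[C:3](C)=[CH:1][C:5](C2CC2)=[CH:2]1`. On the left stands a ring of five carbon atoms. C3 is its one saturated member and carries a methyl group and the ester group, attached through the carbonyl carbon C4. The ring neighbours of C3 are C6 and C1, and each bears one hydrogen. C6 is double-bonded to C2 and C1 is double-bonded to C5, and C5 carries the cyclopropyl group. On the right the ester group stands on C6, which keeps its hydrogen, while the methyl group remains on C3. C4-C3 breaks and C4-C6 forms, so the ester group passes to the neighbouring ring carbon. Within the ring, C3-C1 rises to a double bond, C2-C5 rises to a double bond, C6-C2 drops to a single bond and C5-C1 drops to a single bond.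

As drawn, from left to right, this step is a [1,5]-sigmatropic shift of an acyl group around a cyclopentadiene ring.

How high is the barrier to this step, and how far does its number differ from level to level? The saddle point and the minima on both sides were optimised at B3LYP-D3(BJ)/def2-SVP, and each other level here is a single point on those geometries. The setting, unless another is named: electronic energy, B3LYP-D3(BJ)/def2-SVP, the gas phase; a barrier is measured from the reactant at its lowest located minimum.

Of the single-point levels, the one sharing the basis set of the geometry's own level comes first: from B3LYP-D3(BJ)/def2-SVP to B3LYP/def2-SVP//B3LYP-D3(BJ)/def2-SVP the barrier, counted from the reactant at its lowest located minimum, moves by 0.4 kcal/mol, which counts as about the same; both barriers are in electronic energy in the gas phase. The second single-point level carries a shift of its own: from B3LYP-D3(BJ)/def2-SVP to B3LYP/6-31G(d)//B3LYP-D3(BJ)/def2-SVP the barrier, counted from the reactant at its lowest located minimum, moves by 0.1 kcal/mol, which counts as about the same; both barriers are in electronic energy in the gas phase.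

What are the barriers themselves? The calculation gives a barrier in electronic energy above the reactant at its lowest located minimum at B3LYP-D3(BJ)/def2-SVP in the gas phase that comes to 28.4 kcal/mol. The first single-point level yields a barrier in electronic energy above the reactant at its lowest located minimum at B3LYP/def2-SVP//B3LYP-D3(BJ)/def2-SVP in the gas phase that comes to 28.0 kcal/mol. The second single-point level returns a barrier in electronic energy above the reactant at its lowest located minimum at B3LYP/6-31G(d)//B3LYP-D3(BJ)/def2-SVP in the gas phase that comes to 28.3 kcal/mol.

Which sign does the energy of the whole step take, with the ester group on C6 at the end? The computed value is a -3.7 kcal/mol reaction energy in electronic energy between the reactant and the product, each at its lowest located minimum at B3LYP-D3(BJ)/def2-SVP in the gas phase. The first single-point level yields a -4.5 kcal/mol reaction energy in electronic energy between the reactant and the product, each at its lowest located minimum at B3LYP/def2-SVP//B3LYP-D3(BJ)/def2-SVP in the gas phase. The second single-point level returns a -4.5 kcal/mol reaction energy in electronic energy between the reactant and the product, each at its lowest located minimum at B3LYP/6-31G(d)//B3LYP-D3(BJ)/def2-SVP in the gas phase.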